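`CC[N+:6]([B-:7](F)(F)[CH2:8][CH:4]=[CH2:3])=[C:5](C)C`

Two fluorine atoms and an allyl chain sit on boron B7 in the left-hand structure of `CC[N+:6]([B-:7](F)(F)[CH2:8][CH:4]=[CH2:3])=[C:5](C)C>>CC[N:6]([B:7](F)F)[C:5](C)(C)[CH2:3][CH:4]=[CH2:8]`. The chain is attached through its methylene carbon C8, runs on through the methine carbon C4, and ends in the terminal methylene carbon C3. The imine carbon C5 bears two methyl groups, and the imine nitrogen N6, which is bonded to B7, bears an ethyl group. As drawn, this adduct has a formal negative charge on B7 and a formal positive charge on N6. The step drawn here, read from left to right, is a transfer of the allyl group from boron to the imine carbon within the adduct of an allylborane with an imine, over a ring of six, giving an aminoborane. The molecule on the right is a neutral aminoborane with no formal charges, and its boron B7 has three bonds where the adduct's has four. On the product side, C3-C5 forms, joining the terminal carbon of the chain to the imine carbon. C8-B7 breaks, and the chain is detached from boron. N6-C5 drops to a single bond, and C5 is a saturated carbon in the product. Within the chain, C3-C4 drops to a single bond and C4-C8 rises to a double bond. The allyl group on C5 is attached through C3, and C8 is its terminal methylene carbon. The two reaction energies told here are taken between the reactant and the product, each at its lowest located minimum, as the product side's energy less the reactant side's; a single level serves throughout, B3LYP-D3(BJ)/def2-SVP in the gas phase, for geometries and harmonic frequencies too; throughout this class one molecule becomes another; each species counts as an ideal gas at 1 atm, 298.15 K; what is called the entropy term is minus the temperature times the change of entropy: plus where entropy is lost, minus where it is gained. The correction of this step is +2.7 kcal/mol: its reaction energy is -12.7 kcal/mol in electronic energy and -10.0 kcal/mol in free energy. The number of molecules stays the same, so translation and nearly all rotation carry over: the entropy term alone comes to +1.3 kcal/mol; beside the entropy term stands +1.4 kcal/mol of zero-point energy and thermal enthalpy. Over 17,607 computed steps of every class in which one molecule becomes another (up to 26 non-hydrogen atoms), the corrections have +0.1 kcal/mol as their median, and four in five of them lie from -1.6 kcal/mol to +3.1 kcal/mol; where no class is known, the rule by the count of molecules adds nothing to the electronic reaction energy; keep a margin of 3.0 kcal/mol. Taken by itself, this class has 192 counted steps with a median correction of +1.5 kcal/mol, and +0.5 kcal/mol to +2.6 kcal/mol holds four in five; this step's own correction lies over that range. The class's own rule puts the reaction energy in free energy of a further step of the class at its electronic reaction energy plus 1.5 kcal/mol, margin 1.1 kcal/mol, that range's farthest reach from its median, which covers at least four in five of the counted steps; what the margin covers is the correction's spread, not the error of a reaction energy; this class's margin exceeds half of its median correction (1.1 kcal/mol against 1.5 kcal/mol): four in five counted steps are corrected the same way, by anything from +0.5 kcal/mol to +2.6 kcal/mol, so the class's rule gives the sign rather than the amount. On this step the rule by the count of molecules adds nothing: -12.7 kcal/mol against -10.0 kcal/mol computed, 2.7 kcal/mol apart, inside the count's margin of 3.0 kcal/mol. With the class's median instead, -12.7 kcal/mol plus 1.5 kcal/mol makes -11.2 kcal/mol, 1.2 kcal/mol away from the computed -10.0 kcal/mol, outside the class's margin of 1.1 kcal/mol; on this step the class's rule is the closer of the two.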